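How high is the barrier for `c1ccc([C:10]2=[C:9](c3ccncc3)[C:7](=[O:2])[C:8](=[O:5])[O:1]2)cc1>>[O+:5]#[C-:8].c1ccc([C:10](=[O:1])[C:9](c2ccncc2)=[C:7]=[O:2])cc1`, and what does that number look like at other levels of theory?

Let us begin with the bonds. Two bonds have to break, O1-C8 and C8-C7, and both end at C8. That carbon departs with its oxygen O5 as a small molecule of its own.

Now look at what remains. In the reactant, O1, C8, C7, C9 and C10 make up a five-membered ring; C9 carries the pyridine ring and C10 the phenyl ring. C7 keeps its oxygen O2. With C8 gone, the ring is open and the remaining atoms rearrange their bonds: O1-C10 rises to a double bond, C9-C10 drops to a single bond, and C7-C9 rises to a double bond; in the departing molecule, C8-O5 rises to a triple bond. The step drawn here, read from left to right, is a loss of carbon monoxide from a furan-2,3-dione to an alpha-oxoketene.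

The saddle point of this step and the minima on both sides were optimised at B3LYP-D3(BJ)/def2-SVP, and each other level here is a single point on those geometries. Three questions are open. How high does the saddle point stand above the reactant at the geometry's own level? What do the two other levels give for it? And how far do their barriers lie from the first value?

Energies are given in electronic energy at B3LYP-D3(BJ)/def2-SVP in the gas phase, unless something else is named, and a barrier is counted from the reactant at its lowest located minimum.

In the calculation, the step has to pass a 33.1 kcal/mol barrier in electronic energy above the reactant at its lowest located minimum at B3LYP-D3(BJ)/def2-SVP in the gas phase. The first single point yields a 39.8 kcal/mol barrier in electronic energy above the reactant at its lowest located minimum at PBE0-D3(BJ)/def2-SVP//B3LYP-D3(BJ)/def2-SVP in the gas phase. The second single point yields a 37.4 kcal/mol barrier in electronic energy above the reactant at its lowest located minimum at ωB97X-D/def2-SVP//B3LYP-D3(BJ)/def2-SVP in the gas phase.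

Now the other end of the path, with carbon monoxide and the open-chain product apart from each other. Here the computed result is a reaction energy in electronic energy between the separate, relaxed molecules of the two sides at B3LYP-D3(BJ)/def2-SVP in the gas phase that comes to 24.9 kcal/mol. Next comes a reaction energy in electronic energy between the separate, relaxed molecules of the two sides at PBE0-D3(BJ)/def2-SVP//B3LYP-D3(BJ)/def2-SVP in the gas phase that comes to 32.8 kcal/mol. The third value is a reaction energy in electronic energy between the separate, relaxed molecules of the two sides at ωB97X-D/def2-SVP//B3LYP-D3(BJ)/def2-SVP in the gas phase that comes to 26.1 kcal/mol.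

Back to the barriers, and to the distance between levels that you asked about. Going from B3LYP-D3(BJ)/def2-SVP to PBE0-D3(BJ)/def2-SVP//B3LYP-D3(BJ)/def2-SVP, in electronic energy in the gas phase, raises the barrier, counted from the reactant at its lowest located minimum, by 6.7 kcal/mol. For the remaining level, going from B3LYP-D3(BJ)/def2-SVP to ωB97X-D/def2-SVP//B3LYP-D3(BJ)/def2-SVP, in electronic energy in the gas phase, raises the barrier, counted from the reactant at its lowest located minimum, by 4.3 kcal/mol. Outside that comparison, ωB97M-V/def2-TZVP, which benchmarks usually find more accurate, gives this step a barrier of 31.1 kcal/mol and a reaction energy of +17.0 kcal/mol on the same geometries.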